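`COC(=O)O[C@@H]1C[C@@H:3]2[CH:6]=[CH:2][C@H:5]1[N:7]=[N:9]2`

Let us start at the board with what sits on the reacting atoms. C3 and C5 are bridgeheads. C3 carries N9, C5 carries N7, and the two nitrogens are joined by a double bond. The same two carbons are also spanned by C6 and C2, which share a double bond of their own. The ring carbon next to C5 bears the methyl carbonate group through oxygen, and the ring carbon next to C3 is a plain methylene.

Here is the whole change as we draw it: `COC(=O)O[C@@H]1C[C@@H:3]2[CH:6]=[CH:2][C@H:5]1[N:7]=[N:9]2>>COC(=O)O[C@@H]1C[CH:3]=[CH:6][CH:2]=[CH:5]1.[N:9]#[N:7]`.

Two bonds break, C3-N9 and N7-C5. In the drawing C3-C6 and C5-C2 rise to double bonds, C2-C6 drops to a single bond, and N9-N7 rises to a triple bond. To the right of the arrow we have a six-membered carbocycle with two conjugated double bonds and the carbonate still in place, plus a free molecule of dinitrogen.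

The step drawn here, read from left to right, is a retro-Diels-Alder loss of dinitrogen from the bicyclic adduct of an azine and an alkene.

From the structures alone, one would expect this loss to be easy. The forecaster reasoned that both carbon-nitrogen bonds would break in one symmetry-allowed event. The forecaster judged the azo group to be unstable relative to free dinitrogen. It thought the barrier would sit below that of a comparable loss of a hydrocarbon. The forecaster reasoned that the reaction energy would be negative, since two carbon-nitrogen single bonds and an azo double bond would be traded for a nitrogen triple bond and a conjugated diene.

So how high is the climb? Unless something else is named, an energy here is an electronic energy at ωB97M-V/def2-TZVP on geometries from B3LYP-D3(BJ)/def2-SVP in the gas phase, and a barrier is counted from the reactant at its lowest located minimum. The calculation gives a barrier in electronic energy above the reactant at its lowest located minimum at ωB97M-V/def2-TZVP//B3LYP-D3(BJ)/def2-SVP in the gas phase that comes to 9.4 kcal/mol.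

The blind forecast of 21.0 kcal/mol for the barrier in electronic energy above the reactant at its lowest located minimum at ωB97M-V/def2-TZVP//B3LYP-D3(BJ)/def2-SVP in the gas phase was 11.6 kcal/mol too high.

Where else can the count begin? The path itself offers a barrier in electronic energy above the minimum at the reactant end of the path at ωB97M-V/def2-TZVP//B3LYP-D3(BJ)/def2-SVP in the gas phase that comes to 9.4 kcal/mol.

Now we keep the geometries and change only the method on the board. The barrier in electronic energy above the reactant at its lowest located minimum in the gas phase, always with the saddle point and the minima on both sides as optimised at B3LYP-D3(BJ)/def2-SVP, comes to 6.0 kcal/mol at B3LYP-D3(BJ)/def2-SVP, 8.4 kcal/mol at M06-2X/6-311+G(d,p), 9.6 kcal/mol at PBE0-D3(BJ)/def2-SVP, 9.6 kcal/mol at ωB97X-D/def2-TZVP and 9.4 kcal/mol at ωB97M-V/def2-TZVP. We write the shifts in a column beside those values. Going from B3LYP-D3(BJ)/def2-SVP to M06-2X/6-311+G(d,p)//B3LYP-D3(BJ)/def2-SVP, in electronic energy in the gas phase, raises the barrier, counted from the reactant at its lowest located minimum, by 2.4 kcal/mol. On the next line, going from B3LYP-D3(BJ)/def2-SVP to PBE0-D3(BJ)/def2-SVP//B3LYP-D3(BJ)/def2-SVP, in electronic energy in the gas phase, raises the barrier, counted from the reactant at its lowest located minimum, by 3.6 kcal/mol. On the line under it, going from B3LYP-D3(BJ)/def2-SVP to ωB97X-D/def2-TZVP//B3LYP-D3(BJ)/def2-SVP, in electronic energy in the gas phase, raises the barrier, counted from the reactant at its lowest located minimum, by 3.6 kcal/mol.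

Last on the board comes the medium. Going from the gas phase to a conductor-like polarizable continuum model of acetonitrile at B3LYP-D3(BJ)/def2-SVP, in electronic energy, raises the barrier, counted from the reactant at its lowest located minimum, by 1.7 kcal/mol. With the second model of that solvent, going from the gas phase to the SMD (solvation model based on density) continuum model of acetonitrile at B3LYP-D3(BJ)/def2-SVP, in electronic energy, raises the barrier, counted from the reactant at its lowest located minimum, by 2.1 kcal/mol. For the remaining medium, going from the gas phase to a conductor-like polarizable continuum model of toluene at B3LYP-D3(BJ)/def2-SVP, in electronic energy, moves the barrier, counted from the reactant at its lowest located minimum, by 1.0 kcal/mol, which counts as about the same.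

Where does the step lead? The path ends with a -40.3 kcal/mol reaction energy in electronic energy between the minima at the two ends of the path at ωB97M-V/def2-TZVP//B3LYP-D3(BJ)/def2-SVP in the gas phase. We also have a -38.1 kcal/mol reaction energy in electronic energy between the minima at the two ends of the path at B3LYP-D3(BJ)/def2-SVP in the gas phase. The separated products show a -38.9 kcal/mol reaction energy in electronic energy between the separate, relaxed molecules of the two sides at ωB97M-V/def2-TZVP//B3LYP-D3(BJ)/def2-SVP in the gas phase.

The blind forecast of -58.0 kcal/mol for the reaction energy in electronic energy between the separate, relaxed molecules of the two sides at ωB97M-V/def2-TZVP//B3LYP-D3(BJ)/def2-SVP in the gas phase was 19.1 kcal/mol too low.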